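Before anything changes there is one chain: an alkene with a methyl group on each carbon, an amino group on one of them and, on the other, an ether oxygen that leads to a methylene carbon with a hydroxyl group.

`C/[C:6](O[CH2:9]O)=[C:8](/C)[NH2:7]>>[H]/[N:7]=[C:8](\C)[C:6]1(C)O[CH:9]1O.[H][H]`

H7-H9 and C9-C6 form, C9-H9 and N7-H7 break. The drawn products are dihydrogen and an epoxide, a ring of three atoms with an imine group beside it. At the transition state the reacting atoms form a ring of six atoms.

Dihydrogen and the epoxide stay close once made: the product end of the path is one complex in which the product molecules lie side by side.

Reactant end of the path, transition state, product end: in that order, the named atoms' IAO charges, at B3LYP-D3(BJ)/def2-SVP, in e: H9 0.12, -0.11, -0.03; C9 0.16, 0.25, 0.26; C6 0.09, 0.18, 0.19; C8 0.09, 0.11, 0.19; N7 -0.49, -0.42, -0.44; H7 0.24, 0.14, 0.02.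

H9 is one of the two hydrogens on the methylene carbon C9, which lies between the ether oxygen and the hydroxyl group; on the way to the transition state H9 has become more negative by 0.23 e: the largest such shift among the named atoms.

Again reactant end, transition state, product end of the path: the Wiberg orders (IAO basis, at B3LYP-D3(BJ)/def2-SVP) of the bonds that change: H7-H9 0.00, 0.35, 0.98; C9-C6 0.01, 0.49, 0.94; C9-H9 0.93, 0.38, 0.00; N7-H7 0.92, 0.56, 0.01; C6-C8 1.71, 1.29, 0.96; C8-N7 1.12, 1.40, 1.92.

C9-H9 ties that hydrogen to its carbon, and H7-H9 is the bond of the dihydrogen molecule, whose other atom H7 starts on the amino nitrogen N7; of the bonds that form or break, C9-H9, which breaks, has come furthest at the transition state, 60% of its change in bond order, and H7-H9, which forms, least, 36%.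

The synchronicity at the transition state is 0.87: it is counted only over the bonds that form or break (H7-H9, C9-C6, C9-H9 and N7-H7), not over those that only change their order, and 1 would mean that all of them have gone through the same share of their change in bond order.

H7-H9 makes up 53% of the stretching of the four forming and breaking bonds in the transition state's imaginary mode (1607i cm-1): the largest share.

Reactant end of the path, transition state, product end: in that order, the sum of the Wiberg orders of the changing bonds that end at one atom: H9 (H7-H9 and C9-H9): 0.93, 0.73, 0.98, the transition state's the lowest of the three.

For this step from the amino enol ether to the epoxide and dihydrogen the calculation gives a 95.4 kcal/mol barrier in electronic energy above the minimum at the reactant end of the path at ωB97M-V/def2-TZVP//B3LYP-D3(BJ)/def2-SVP in the gas phase.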